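`CC(C)C[C:7]([C:1](C)=[O:9])=[C:6]=[O:10].C[CH:2]=[O:4]>>CC(C)C[C:7]1=[C:1](C)[O:9][C@@H:2](C)[O:4][C:6]1=[O:10]`

`C[C:1](=[O:9])[C:7](C(F)(F)F)=[C:6]=[O:10].C[CH:2]=[O:4]>>C[C:1]1=[C:7](C(F)(F)F)[C:6](=[O:10])[O:4][C@H:2](C)[O:9]1`

Each of the two reactions drawn here, read from left to right, is a [4+2] cycloaddition of an alpha-oxoketene with a carbonyl compound to a 1,3-dioxin-4-one.

The isobutyl member and the trifluoromethyl member share the same carbonyl partner, acetaldehyde, with its carbonyl carbon C2 and its oxygen O4. Their ketenes also share the same working parts: C7 is the inner ketene carbon, C6 is the outer one and carries O10, and C7 also holds an acetyl group whose carbonyl is C1 and O9. In each reaction two bonds form, O9-C2 and C6-O4, and they close the ring. C2-O4 drops to a single bond, O9-C1 drops to a single bond, and C7-C6 drops to a single bond, while C1-C7 rises to a double bond. No atom is lost.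

One group differs, and it sits on C7. The isobutyl member has an isobutyl group there, bound through its methylene carbon; the trifluoromethyl member has a carbon bearing three fluorines. C7 forms no new bond of its own, but it stands directly next to C6, one end of the new C6-O4 bond.

Each product is a six-membered ring of four carbons and two oxygens. In it, C1 and C2 each carry a methyl group, C6 keeps O10 as a carbonyl oxygen, and the changed group stays on C7.

Every barrier below is an electronic energy in the gas phase; either member's barrier starts from the separated molecules; gaps of 1.0 kcal/mol or less are left uncalled; no structure is optimised anew for either level: the geometries are those of B3LYP-D3(BJ)/def2-SVP.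

The isobutyl member comes to a barrier of 8.9 kcal/mol at M06-2X/def2-TZVP, the trifluoromethyl member to one of 4.7 kcal/mol: the trifluoromethyl member has the lower one, by 4.2 kcal/mol.

At ωB97M-V/def2-TZVP the calculation gives 7.1 kcal/mol for the isobutyl member and 3.8 kcal/mol for the trifluoromethyl member; the gap is 3.3 kcal/mol, and the lower barrier is the trifluoromethyl member's.

With the change of level the isobutyl member's barrier moves by -1.8 kcal/mol and the trifluoromethyl member's by -0.9 kcal/mol: the gap (the trifluoromethyl member's barrier less the isobutyl member's) goes from -4.2 kcal/mol to -3.3 kcal/mol and so moves by 0.9 kcal/mol.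

Taking the counted pairs of the class together, 628 pairs of 377 reactions, barriers move by 1.3 kcal/mol in the median, gaps by 0.3 kcal/mol, each taken without its sign; in eight of ten pairs the gap moves by 0.6 kcal/mol at most; counted over the 302 pairs whose gap is called at M06-2X/def2-TZVP: the same order at ωB97M-V/def2-TZVP in 245, the other order in none, too close to call in 57; the count holds this pair too.

With a further pair of the class in view, the gap at ωB97M-V/def2-TZVP is usually found within 0.6 kcal/mol of the gap at M06-2X/def2-TZVP; a single barrier is another matter: its median move, 1.3 kcal/mol, is at least twice the gap's, 0.3 kcal/mol; the 0.6 kcal/mol comes from the spread of the gaps' moves and holds nothing of the error of either level.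

For this pair the gap's move is 0.9 kcal/mol: beyond the 0.6 kcal/mol of eight in ten; and the order stands: the lower barrier is the trifluoromethyl member's at M06-2X/def2-TZVP and at ωB97M-V/def2-TZVP.

How often such an estimate holds was counted on some computed cases of the class; for further cases it may hold less often.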